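On seeing the structures, the forecaster thought of an acyl group hopping from one nitrogen to its neighbour across the carbon between them. The starting material is `NC1=NCC(=O)N1`, with labels `N[C:8]1=[N:2]C[C:1](=O)[NH:4]1`. It is a five-membered ring in which the carbonyl carbon C1 is bonded to N4, the ring nitrogen that carries a hydrogen. N4 is bonded to C8, C8 bears the amino group and is drawn with a double bond to N2, and a methylene group links N2 back to C1. In the product `[H]/[N:4]=[C:8](\N)[N:2]1C[C:1]1=O` the bond N4-C1 breaks and the bond C1-N2 forms. N2, the methylene carbon and C1 then make up a three-membered ring, and N4 stays outside it, drawn with a double bond to C8 and still carrying its hydrogen, while C8-N2 drops to a single bond.

The forecaster reasoned that N2 would attack the carbonyl carbon while the amide bond to N4 stretched. It reasoned that the comfortable ring amide of the starting material would be traded for a small ring with badly compressed angles. In the forecaster's view the nitrogen lone pair in that small ring would conjugate poorly with the carbonyl group. The product should therefore lie high in energy, and the transition state was expected to come late on the way to it. From that lateness the forecaster inferred that the new bond would already be rather short at the top. It reasoned that the old amide bond would be clearly stretched there, since the amide stabilisation should have to be largely taken apart ahead of ring closure. For the barrier the forecaster pictured three costs piling up: the lost amide stabilisation, the awkward geometry of a four-centre shift and the penalty of the small ring. The climb was expected to be very high.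

Now to the optimised saddle point, where the reacting atoms C1, N2, C8 and N4 form a ring of four atoms. It carries a single imaginary frequency of 473i cm-1. For the new bond the structure has C1-N2 measuring 1.84 Å at the transition state, on its way to C1-N2 measuring 1.36 Å at the product end of the path. The blind forecast of 1.75 Å for C1-N2 at the transition state was 0.09 Å too short, which counts as a hit. The old amide bond starts with N4-C1 measuring 1.39 Å at the reactant end of the path, and at the top the geometry shows N4-C1 measuring 2.35 Å at the transition state. On this second distance, the forecast of 2.00 Å for N4-C1 was 0.35 Å too short.

How far has each bond come electronically? A word on conventions: the bond orders are of Wiberg's kind, in the IAO basis and the charges are IAO charges, at B3LYP-D3(BJ)/def2-SVP. The analysis gives a C1-N2 bond order of 0.46 at the transition state and an N4-C1 bond order of 0.16. Put as progress, C1-N2 stands at 39% of its change in bond order, while N4-C1 stands at 88% of its change in bond order. The two bonds within the amidine part show an N4-C8 bond order of 1.57 and a C8-N2 bond order of 1.14. The departing nitrogen carries -0.35 e on N4 at the reactant end of the path and -0.60 e on N4 at the transition state. Across both bonds, on average the two forming and breaking bonds stand at 64% of their change in bond order. Regarding the position of the saddle point, the blind forecast that the transition state would be late holds: the transition state is late.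

That leaves the energies, for which the level is ωB97M-V/def2-TZVP//B3LYP-D3(BJ)/def2-SVP in the gas phase and the energies are given in electronic energy, unless something else is named; a barrier is counted from the minimum at the reactant end of the path. The two ends of the path are separated by a reaction energy of 47.3 kcal/mol in electronic energy between the minima at the two ends of the path at ωB97M-V/def2-TZVP//B3LYP-D3(BJ)/def2-SVP in the gas phase. With a different functional on the same geometries one gets a 68.0 kcal/mol barrier in electronic energy above the minimum at the reactant end of the path at M06-2X/def2-TZVP//B3LYP-D3(BJ)/def2-SVP in the gas phase. The reference calculation arrives at a 67.7 kcal/mol barrier in electronic energy above the minimum at the reactant end of the path at ωB97M-V/def2-TZVP//B3LYP-D3(BJ)/def2-SVP in the gas phase. For the height of the climb, the blind forecast of 60.0 kcal/mol for the barrier in electronic energy above the minimum at the reactant end of the path at ωB97M-V/def2-TZVP//B3LYP-D3(BJ)/def2-SVP in the gas phase was 7.7 kcal/mol too low.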